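At the reactant end of the path stands the cation `[OH+]=C([CH:6]=[CH2:2])/[CH:8]=[CH:5]/[Br:9]`. Its central carbon carries an oxygen with a hydrogen on it, and that oxygen bears the formal positive charge. Two unsaturated arms hang on the same central carbon. One arm is a vinyl group, with a double bond between C6 and C2 and C2 as its methylene end. The other arm has a double bond between C8 and C5, and C5 carries the bromine atom Br9. Read from one end to the other, C2, C6, the central carbon, C8 and C5 form a chain of five carbon atoms.

The product is `OC1=[CH:8][C@@H:5]([Br:9])[CH2:2][CH+:6]1`, drawn as a five-membered ring. In that drawing the oxygen is a neutral hydroxyl group, the ring double bond runs from C8 to the carbon bearing the hydroxyl group, and the positive charge stands on C6. C5 keeps its bromine atom and is now a stereocentre, and C2 is a ring methylene group. Comparing the two drawings gives the changes. C2-C5 forms and closes the ring. C2-C6 drops to a single bond, and C8-C5 drops to a single bond.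

Three matters are open. How high is the barrier to closing the ring? Where on the path does the transition state lie? How many stages does the path have?

What follows is electronic energy at B3LYP-D3(BJ)/def2-SVP in the gas phase wherever nothing else is named, with each barrier counted from the minimum at the reactant end of the path. The bond orders are of Wiberg's kind, in the IAO basis and the charges are IAO charges. The distance to watch is the one between C2 and C5, the two ends of the chain. 3% into the stretch of the path in which the bonds change, the electronic energy at B3LYP-D3(BJ)/def2-SVP in the gas phase stands at 9.7 kcal/mol above the minimum at the reactant end of the path; C2-C5 is 2.63 Å long (bond order 0.08).

The next place to look at is the summit of the climb, where the two chain ends are joined by a partial bond. The transition state lies at 57% of the stretch of the path in which the bonds change, and judged by how far the bond changes have come, the transition state is central. The calculation places this saddle point at a barrier of 21.4 kcal/mol in electronic energy above the minimum at the reactant end of the path at B3LYP-D3(BJ)/def2-SVP in the gas phase. The same saddle point carries a barrier of 19.7 kcal/mol in electronic energy above the minimum at the reactant end of the path at ωB97M-V/def2-TZVP//B3LYP-D3(BJ)/def2-SVP in the gas phase.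

On the descent toward the ring, the pair to follow is still C2 and C5. 77% into the stretch of the path in which the bonds change, the electronic energy at B3LYP-D3(BJ)/def2-SVP in the gas phase stands at 15.7 kcal/mol above the minimum at the reactant end of the path; C2-C5 is 1.75 Å long (bond order 0.79). Between the open cation and the ring cation, the path has a single stage.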